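I start with the drawing: `C[N:9]=[N+:4]=[N-:1].C[C:3]#[C:2]C1OCCO1>>C[n:9]1[n:4][n:1][c:3](C)[c:2]1C1OCCO1`. N9 carries a methyl group. N4 sits between N9 and N1, with the formal plus charge on N4 and the formal minus charge on N1. On the alkyne, C3 carries a methyl group. C2 carries a ring carbon with two oxygens on it, and that ring stays intact in the product. Two bonds form: N9-C2 and N1-C3. So the methyl group on N9 and the ring on C2 end up on adjacent atoms.

The step drawn here, read from left to right, is a 1,3-dipolar cycloaddition of an azide to an alkyne.

Now I fix the structures. The saddle point and the minima on both sides were optimised at B3LYP-D3(BJ)/def2-SVP. At the saddle point the reacting atoms form a ring of five atoms. Every other level I take is a single point on those structures. Two questions are open. How high is the barrier at each level? How far does each level stand from the level of the optimisation?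

Energies are given in electronic energy at B3LYP-D3(BJ)/def2-SVP in the gas phase and a barrier is counted from the complex of the two partners, unless something else is named.

I begin with the level of the optimisation. The calculation gives a 19.6 kcal/mol barrier at B3LYP-D3(BJ)/def2-SVP in the gas phase, in electronic energy, above the complex of the two partners. Beside that barrier stands a reaction energy of -69.4 kcal/mol at B3LYP-D3(BJ)/def2-SVP in the gas phase, in electronic energy, between the minima at the two ends of the path.

Now I take B3LYP/6-31G(d). Here the computed step has a 20.8 kcal/mol barrier at B3LYP/6-31G(d)//B3LYP-D3(BJ)/def2-SVP in the gas phase, in electronic energy, above the complex of the two partners. With it comes a reaction energy of -66.9 kcal/mol at B3LYP/6-31G(d)//B3LYP-D3(BJ)/def2-SVP in the gas phase, in electronic energy, between the minima at the two ends of the path. Set against B3LYP-D3(BJ)/def2-SVP, B3LYP/6-31G(d)//B3LYP-D3(BJ)/def2-SVP raises the barrier, counted from the complex of the two partners, by 1.2 kcal/mol; both barriers are in electronic energy in the gas phase.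

I move on to PBE0-D3(BJ)/def2-SVP. I write down a 19.0 kcal/mol barrier at PBE0-D3(BJ)/def2-SVP//B3LYP-D3(BJ)/def2-SVP in the gas phase, in electronic energy, above the complex of the two partners. Next to it goes a reaction energy of -79.0 kcal/mol at PBE0-D3(BJ)/def2-SVP//B3LYP-D3(BJ)/def2-SVP in the gas phase, in electronic energy, between the minima at the two ends of the path. Set against B3LYP-D3(BJ)/def2-SVP, PBE0-D3(BJ)/def2-SVP//B3LYP-D3(BJ)/def2-SVP moves the barrier, counted from the complex of the two partners, by 0.6 kcal/mol: the two values count as about the same; both barriers are in electronic energy in the gas phase.

I keep that name and change the basis set. The step now shows a 20.8 kcal/mol barrier at PBE0-D3(BJ)/def2-TZVP//B3LYP-D3(BJ)/def2-SVP in the gas phase, in electronic energy, above the complex of the two partners. Its partner is a reaction energy of -73.7 kcal/mol at PBE0-D3(BJ)/def2-TZVP//B3LYP-D3(BJ)/def2-SVP in the gas phase, in electronic energy, between the minima at the two ends of the path. Set against B3LYP-D3(BJ)/def2-SVP, PBE0-D3(BJ)/def2-TZVP//B3LYP-D3(BJ)/def2-SVP raises the barrier, counted from the complex of the two partners, by 1.2 kcal/mol; both barriers are in electronic energy in the gas phase.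

One more name remains, with two basis sets. I take ωB97X-D/def2-SVP and note a 22.8 kcal/mol barrier at ωB97X-D/def2-SVP//B3LYP-D3(BJ)/def2-SVP in the gas phase, in electronic energy, above the complex of the two partners. For the two ends of the path I note a reaction energy of -77.3 kcal/mol at ωB97X-D/def2-SVP//B3LYP-D3(BJ)/def2-SVP in the gas phase, in electronic energy, between the minima at the two ends of the path. Set against B3LYP-D3(BJ)/def2-SVP, ωB97X-D/def2-SVP//B3LYP-D3(BJ)/def2-SVP raises the barrier, counted from the complex of the two partners, by 3.2 kcal/mol; both barriers are in electronic energy in the gas phase.

The last one keeps that name and changes the basis set. The saddle point here has a 23.7 kcal/mol barrier at ωB97X-D/6-311+G(d,p)//B3LYP-D3(BJ)/def2-SVP in the gas phase, in electronic energy, above the complex of the two partners. The step as a whole has a reaction energy of -72.2 kcal/mol at ωB97X-D/6-311+G(d,p)//B3LYP-D3(BJ)/def2-SVP in the gas phase, in electronic energy, between the minima at the two ends of the path. Set against B3LYP-D3(BJ)/def2-SVP, ωB97X-D/6-311+G(d,p)//B3LYP-D3(BJ)/def2-SVP raises the barrier, counted from the complex of the two partners, by 4.1 kcal/mol; both barriers are in electronic energy in the gas phase.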